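`C[C:7]#[N+:3][O-:4].O=C1C=C(Cl)C(=O)[CH:5]=[CH:2]1`

I start with the bonds. C7-C2 forms. O4-C5 forms. Nothing in the drawing breaks outright.

The partners are `C[C:7]#[N+:3][O-:4]` and `O=C1C=C(Cl)C(=O)[CH:5]=[CH:2]1`. In one of them C7 carries a methyl group and is triply bonded to N3, and N3 holds O4. The formal charges are plus on N3 and minus on O4. The other is a six-membered ring with two carbonyl groups and one chlorine. C2 and C5 are its double bond with two hydrogens, on the side away from the chlorine.

I join the ends. C7 goes to C2, O4 goes to C5. C7-N3 drops to a double bond. C2-C5 drops to a single bond. The product is `C[C:7]1=[N:3][O:4][C@H:5]2C(=O)C(Cl)=CC(=O)[C@@H:2]12`, a new ring fused to the old one along C2-C5. I count the reacting atoms at the saddle point: C7, N3, O4, C5, C2. They make a ring of five atoms.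

Now the energy. The saddle point and the minima on both sides were optimised at B3LYP-D3(BJ)/def2-SVP. Every other level is a single point on those structures. I fix my convention: what follows is electronic energy at B3LYP-D3(BJ)/def2-SVP in the gas phase wherever nothing else is named, with each barrier counted from the separated molecules.

What is open? How does the barrier differ when I go from the geometry's own level to each of the others? And how high is it at each?

I take the shifts one by one, and begin with the change of basis set alone. Set against B3LYP-D3(BJ)/def2-SVP, B3LYP-D3(BJ)/6-31G(d)//B3LYP-D3(BJ)/def2-SVP lowers the barrier, counted from the separated molecules, by 1.2 kcal/mol, both in electronic energy in the gas phase.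

Then I go to the second name in my order. Set against B3LYP-D3(BJ)/def2-SVP, M06-2X/6-311+G(d,p)//B3LYP-D3(BJ)/def2-SVP raises the barrier, counted from the separated molecules, by 5.7 kcal/mol, both in electronic energy in the gas phase.

Two levels with a common basis set remain. Set against B3LYP-D3(BJ)/def2-SVP, ωB97M-V/def2-TZVP//B3LYP-D3(BJ)/def2-SVP raises the barrier, counted from the separated molecules, by 4.8 kcal/mol, both in electronic energy in the gas phase.

For its sibling the answer is a separate one. Set against B3LYP-D3(BJ)/def2-SVP, ωB97X-D/def2-TZVP//B3LYP-D3(BJ)/def2-SVP raises the barrier, counted from the separated molecules, by 7.4 kcal/mol, both in electronic energy in the gas phase.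

Now the heights themselves, in the same order. As the calculation has it, the barrier in electronic energy above the separated molecules in the gas phase, always with the saddle point and the minima on both sides as optimised at B3LYP-D3(BJ)/def2-SVP, comes to 2.8 kcal/mol at B3LYP-D3(BJ)/def2-SVP, 1.7 kcal/mol at B3LYP-D3(BJ)/6-31G(d), 8.5 kcal/mol at M06-2X/6-311+G(d,p), 7.6 kcal/mol at ωB97M-V/def2-TZVP and 10.3 kcal/mol at ωB97X-D/def2-TZVP.

What does the step release? I keep that apart from the barrier. For the geometry's own level the computed result is a reaction energy of -34.6 kcal/mol in electronic energy between the separate, relaxed molecules of the two sides at B3LYP-D3(BJ)/def2-SVP in the gas phase. With the other basis set I write down a reaction energy of -37.7 kcal/mol in electronic energy between the separate, relaxed molecules of the two sides at B3LYP-D3(BJ)/6-31G(d)//B3LYP-D3(BJ)/def2-SVP in the gas phase. Next in line stands a reaction energy of -40.1 kcal/mol in electronic energy between the separate, relaxed molecules of the two sides at M06-2X/6-311+G(d,p)//B3LYP-D3(BJ)/def2-SVP in the gas phase. Then comes a reaction energy of -41.7 kcal/mol in electronic energy between the separate, relaxed molecules of the two sides at ωB97M-V/def2-TZVP//B3LYP-D3(BJ)/def2-SVP in the gas phase. The remaining single point yields a reaction energy of -36.8 kcal/mol in electronic energy between the separate, relaxed molecules of the two sides at ωB97X-D/def2-TZVP//B3LYP-D3(BJ)/def2-SVP in the gas phase.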